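In `C[Si-:7](C)[S@H+:1]CCc1ccc(F)cc1>>C[SiH:7](C)[S:1]CCc1ccc(F)cc1`, the bond to be made is Si7-H1 and the bond to be broken is S1-H1. The drawing of the reactant places H1 on S1, which also carries the fluorophenyl-ethyl chain and a formal positive charge. Si7 carries two methyl groups and a formal negative charge, and it is bonded directly to S1. In the product drawing, the former H1 sits on Si7, S1 and Si7 remain joined, and neither atom bears a formal charge. The hydrogen therefore moves between two neighbouring atoms, and the drawn charges disappear in the same step.

The step drawn here, read from left to right, is a shift of a hydrogen from sulfur to silicon in the Lewis adduct of a silylene with a single thiol molecule, the second half of the insertion into the S-H bond, computed in the gas phase.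

The saddle point and the minima on both sides were optimised at B3LYP-D3(BJ)/def2-SVP, and every other level in this discussion is a single point on those geometries. This case leaves three questions open. What does each change of level do to the barrier? How high is the barrier at each level? What reaction energy goes with each?

The level is B3LYP-D3(BJ)/def2-SVP in the gas phase, the energies are given in electronic energy and a barrier is counted from the reactant at its lowest located minimum, unless something else is named. We take the shifts ahead of the barriers themselves, beginning with a change of functional on the same basis set: in electronic energy in the gas phase, the change from B3LYP-D3(BJ)/def2-SVP to PBE0-D3(BJ)/def2-SVP//B3LYP-D3(BJ)/def2-SVP moves the barrier, counted from the reactant at its lowest located minimum, by 0.6 kcal/mol: the two values count as about the same. The next single point changes the basis set and retains the functional and its dispersion term: in electronic energy in the gas phase, the change from B3LYP-D3(BJ)/def2-SVP to B3LYP-D3(BJ)/6-31G(d)//B3LYP-D3(BJ)/def2-SVP raises the barrier, counted from the reactant at its lowest located minimum, by 1.6 kcal/mol. On that second basis set, the plain functional comes next: in electronic energy in the gas phase, the change from B3LYP-D3(BJ)/def2-SVP to B3LYP/6-31G(d)//B3LYP-D3(BJ)/def2-SVP moves the barrier, counted from the reactant at its lowest located minimum, by 0.5 kcal/mol: the two values count as about the same. The last single point uses a different functional on the same basis set: in electronic energy in the gas phase, the change from B3LYP-D3(BJ)/def2-SVP to M06-2X/6-31G(d)//B3LYP-D3(BJ)/def2-SVP raises the barrier, counted from the reactant at its lowest located minimum, by 4.2 kcal/mol.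

Now the barriers, in the same sequence. The optimised structures themselves give a 9.2 kcal/mol barrier above the reactant at its lowest located minimum, in electronic energy at B3LYP-D3(BJ)/def2-SVP in the gas phase. The first single point gives an 8.6 kcal/mol barrier above the reactant at its lowest located minimum, in electronic energy at PBE0-D3(BJ)/def2-SVP//B3LYP-D3(BJ)/def2-SVP in the gas phase. Next comes a 10.8 kcal/mol barrier above the reactant at its lowest located minimum, in electronic energy at B3LYP-D3(BJ)/6-31G(d)//B3LYP-D3(BJ)/def2-SVP in the gas phase. The third entry is a 9.7 kcal/mol barrier above the reactant at its lowest located minimum, in electronic energy at B3LYP/6-31G(d)//B3LYP-D3(BJ)/def2-SVP in the gas phase. The series closes with a 13.4 kcal/mol barrier above the reactant at its lowest located minimum, in electronic energy at M06-2X/6-31G(d)//B3LYP-D3(BJ)/def2-SVP in the gas phase.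

The reaction energies take the same sequence, beginning with the optimised structures and a reaction energy that comes to -53.8 kcal/mol between the reactant and the product, each at its lowest located minimum, in electronic energy at B3LYP-D3(BJ)/def2-SVP in the gas phase. The first single point yields a reaction energy that comes to -55.7 kcal/mol between the reactant and the product, each at its lowest located minimum, in electronic energy at PBE0-D3(BJ)/def2-SVP//B3LYP-D3(BJ)/def2-SVP in the gas phase. The second has a reaction energy that comes to -55.4 kcal/mol between the reactant and the product, each at its lowest located minimum, in electronic energy at B3LYP-D3(BJ)/6-31G(d)//B3LYP-D3(BJ)/def2-SVP in the gas phase. The third has a reaction energy that comes to -56.9 kcal/mol between the reactant and the product, each at its lowest located minimum, in electronic energy at B3LYP/6-31G(d)//B3LYP-D3(BJ)/def2-SVP in the gas phase. The final entry is a reaction energy that comes to -56.4 kcal/mol between the reactant and the product, each at its lowest located minimum, in electronic energy at M06-2X/6-31G(d)//B3LYP-D3(BJ)/def2-SVP in the gas phase.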